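Before any energy, what can be trusted? Only the drawing, so start there: which groups stand on the reacting atoms of the dipole `C[N+:4](=[CH2:2])[N-:6]C(=O)C(F)(F)F`? C2 is a bare methylene end, N6 carries the trifluoroacetyl group, and the middle atom N4 carries a methyl group. The alkene `C/[CH:5]=[CH:9]\CC#N` is drawn cis: C5 carries a methyl group and C9 a cyanomethyl group.

Two bonds form on every path, and the drawing leaves open which alkene carbon goes to which end of the dipole. One pairing is C2-C9 with N6-C5, drawn as `C[N+:4](=[CH2:2])[N-:6]C(=O)C(F)(F)F.C/[CH:5]=[CH:9]\CC#N>>C[N:4]1[CH2:2][C@H:9](CC#N)[C@H:5](C)[N:6]1C(=O)C(F)(F)F`. The other is C2-C5 with N6-C9, drawn as `C[N+:4](=[CH2:2])[N-:6]C(=O)C(F)(F)F.C/[CH:5]=[CH:9]\CC#N>>C[N:4]1[CH2:2][C@@H:5](C)[C@@H:9](CC#N)[N:6]1C(=O)C(F)(F)F`. C2-N4 and C5-C9 each drop to a single bond. Each pairing comes in an endo and an exo form with the same bonds: the pairing with N6-C5 gives the endo and exo methyl-bearing carbon at nitrogen paths, and the pairing with N6-C9 gives the endo and exo methyl-bearing carbon at carbon paths.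

From these structures alone, what order of barriers should one look for? The forecaster reasoned that C2 would be the electrophilic end of the dipole and that N6 would be the encumbered one. It reasoned that the alkene would bond to C2 in the lead, with positive charge building up on the other alkene carbon. The forecaster expected that a methyl-bearing carbon would carry that charge better than one bearing the withdrawing cyanomethyl group, which should put C9 at C2 and C5 at N6. The forecaster judged that both paths with the methyl-bearing carbon at nitrogen would lie below both paths with it at carbon. It reasoned that endo approach of a cis alkene would press both substituents toward the groups on N4 and N6, and that the saturated linker of the cyanomethyl group would offer little in return. The forecaster expected that exo would lie below endo within each pairing, and that the endo penalty would be worst with the cyanomethyl carbon at the acylated nitrogen.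

The level is ωB97M-V/def2-TZVP//B3LYP-D3(BJ)/def2-SVP in the gas phase, the energies are given in electronic energy and a barrier is counted from the separated molecules, unless something else is named. On the order of the four barriers, the blind forecast that the barriers would rise in the order the exo methyl-bearing carbon at nitrogen path, the endo methyl-bearing carbon at nitrogen path, the exo methyl-bearing carbon at carbon path and the endo methyl-bearing carbon at carbon path does not hold: in rising order of the barrier in electronic energy above the separated molecules at ωB97M-V/def2-TZVP//B3LYP-D3(BJ)/def2-SVP in the gas phase: the exo methyl-bearing carbon at nitrogen path, 9.7 kcal/mol, and the exo methyl-bearing carbon at carbon path, 9.8 kcal/mol, about the same; the endo methyl-bearing carbon at carbon path, 12.7 kcal/mol, and the endo methyl-bearing carbon at nitrogen path, 13.0 kcal/mol, about the same.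

Heights leave the structures of the saddle points open. The bond orders are of Wiberg's kind, in the IAO basis, at B3LYP-D3(BJ)/def2-SVP. How far have the new bonds come on each path? The calculation has C2-C9 at 2.18 Å and N6-C5 at 2.26 Å at the transition state of the endo methyl-bearing carbon at nitrogen path, and the two forming bonds have made 34% of their change in bond order on average. The optimised structure of the exo form of that pairing has C2-C9 at 2.14 Å and N6-C5 at 2.34 Å at the transition state of the exo methyl-bearing carbon at nitrogen path, and the two forming bonds have made 33% of their change in bond order on average. Does the other pairing look different? Its endo geometry shows C2-C5 at 2.11 Å and N6-C9 at 2.29 Å at the transition state of the endo methyl-bearing carbon at carbon path, and the two forming bonds have made 36% of their change in bond order on average. Its exo form comes to C2-C5 at 2.12 Å and N6-C9 at 2.33 Å at the transition state of the exo methyl-bearing carbon at carbon path, and the two forming bonds have made 34% of their change in bond order on average. Where does that place the saddle points on the way to product? The transition state is early in all four paths.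

Can the barriers single out one path? For the two exo paths, the barrier in electronic energy above the separated molecules at ωB97M-V/def2-TZVP//B3LYP-D3(BJ)/def2-SVP in the gas phase of the exo methyl-bearing carbon at carbon path and that of the exo methyl-bearing carbon at nitrogen path lie 0.1 kcal/mol apart, which counts as about the same. The exo methyl-bearing carbon at nitrogen path and the exo methyl-bearing carbon at carbon path lie too close to name a winner. What separates exo from endo within one pairing? Here, the barrier in electronic energy above the separated molecules at ωB97M-V/def2-TZVP//B3LYP-D3(BJ)/def2-SVP in the gas phase of the endo methyl-bearing carbon at nitrogen path lies 3.3 kcal/mol above that of the exo methyl-bearing carbon at nitrogen path. And across the pairings, the barrier in electronic energy above the separated molecules at ωB97M-V/def2-TZVP//B3LYP-D3(BJ)/def2-SVP in the gas phase of the exo methyl-bearing carbon at nitrogen path lies 3.0 kcal/mol below that of the endo methyl-bearing carbon at carbon path.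

How evenly do the two forming bonds develop on each path? In rising order of the synchronicity at the transition state: the exo methyl-bearing carbon at carbon path, 0.78, and the exo methyl-bearing carbon at nitrogen path, 0.79, and the endo methyl-bearing carbon at carbon path, 0.80, about the same; the endo methyl-bearing carbon at nitrogen path, 0.86. Finally, what do the products themselves come to? In rising order of the reaction energy in electronic energy between the separate, relaxed molecules of the two sides at ωB97M-V/def2-TZVP//B3LYP-D3(BJ)/def2-SVP in the gas phase: the endo methyl-bearing carbon at carbon path, -46.4 kcal/mol, and the exo methyl-bearing carbon at carbon path, -46.4 kcal/mol, and the endo methyl-bearing carbon at nitrogen path, -45.7 kcal/mol, and the exo methyl-bearing carbon at nitrogen path, -45.7 kcal/mol, about the same.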